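A student asks: how high is the barrier for `CC(C)(C)[N:2]([CH:4]=[O:5])[Si:3](C)(C)C>>CC(C)(C)/[N:2]=[CH:4]/[O:5][Si:3](C)(C)C`, and what does its transition state look like?

Let us begin with what the forecaster could see: the drawn structures and the bonds that change, and no number from any calculation. So read the drawing first, atom by atom, the way the forecaster had to. In the reactant, N2 carries a tert-butyl group, the formyl carbon C4 and the silicon Si3, and Si3 carries three methyl groups. C4 is double-bonded to O5 and bears one hydrogen. In the product, Si3 sits on O5, and N2 keeps its tert-butyl group. The Si3-O5 bond forms and the Si3-N2 bond breaks. N2-C4 rises to a double bond, and C4-O5 drops to a single bond.

As drawn, from left to right, this step is a 1,3-shift of a silyl group from nitrogen to oxygen.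

What could somebody make of this with only the drawing in hand? The forecaster pictured silicon midway between N2 and O5 at the transition state. It reasoned that silicon would tolerate such a bridging position. It argued that O5 would already hold appreciable negative charge and would readily accept the silyl group. Bending the silicon-nitrogen bond toward oxygen should cost energy. The tert-butyl group on N2 should push against the silyl group in the reactant, and the departure of silicon should relieve that push and lower the barrier somewhat. From this balance the forecaster inferred a figure for the barrier. The forecaster judged that the two silicon bonds would be stretched by comparable fractions at the transition state. It guessed a length for each of them. The forecaster concluded that the transition state should be central between reactant and product.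

Now we turn to the calculation and take one question at a time. What sits at the top of the path? The structure between the two ends has a single imaginary frequency of 176i cm-1. And what moves in that mode? Si3-O5 makes up 55% of the stretching of the two forming and breaking bonds in the imaginary mode, and Si3-N2 makes up 45% of the stretching of the two forming and breaking bonds in the imaginary mode.

Now hold a ruler to each silicon bond in turn. The bond that breaks begins with an Si3-N2 distance of 1.83 Å at the reactant end of the path, and the calculation then has an Si3-N2 distance of 2.10 Å at the transition state. The forecast of 2.05 Å for Si3-N2 was 0.05 Å too short, which counts as a hit. The bond that forms settles at an Si3-O5 distance of 1.73 Å at the product end of the path. Back on the way there stands an Si3-O5 distance of 1.99 Å at the transition state. The forecast of 1.95 Å for Si3-O5 was 0.04 Å too short, which counts as a hit.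

That brings us to your first question, the height of the climb. The level is ωB97X-D/def2-SVP//B3LYP-D3(BJ)/def2-SVP in the gas phase and the energies are given in electronic energy, unless something else is named; a barrier is counted from the minimum at the reactant end of the path. With the saddle point and the minima on both sides kept as optimised at B3LYP-D3(BJ)/def2-SVP, the barrier in electronic energy above the minimum at the reactant end of the path in the gas phase comes to 14.9 kcal/mol at B3LYP-D3(BJ)/def2-SVP, 14.4 kcal/mol at B3LYP-D3(BJ)/def2-TZVP, 13.6 kcal/mol at M06-2X/def2-TZVP, 13.8 kcal/mol at ωB97X-D/def2-TZVP and 14.7 kcal/mol at ωB97X-D/def2-SVP. The blind forecast of 22.0 kcal/mol for the barrier in electronic energy above the minimum at the reactant end of the path at ωB97X-D/def2-SVP//B3LYP-D3(BJ)/def2-SVP in the gas phase was 7.3 kcal/mol too high. Across the whole step, the calculation arrives at a reaction energy of -1.3 kcal/mol in electronic energy between the minima at the two ends of the path at ωB97X-D/def2-SVP//B3LYP-D3(BJ)/def2-SVP in the gas phase.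

Your second question was the look of the transition state. By bond order is meant the Wiberg bond order in the IAO basis, by charge the IAO charge, at B3LYP-D3(BJ)/def2-SVP. The two silicon bonds show Si3-O5 with a bond order of 0.40 at the transition state and Si3-N2 with a bond order of 0.45. The two remaining bonds of the unit show N2-C4 with a bond order of 1.57 and C4-O5 with a bond order of 1.34. It helps to read the charges atom by atom, each at the start of the path and then at the saddle point. N2 carries -0.44 e on N2 at the reactant end of the path and -0.36 e on N2 at the transition state. Si3 carries 1.17 e on Si3 at the reactant end of the path and 1.20 e on Si3 at the transition state. Then we ask how far each silicon bond has come. Si3-O5 has covered 55% of the way to its product bond order, and Si3-N2 has covered 43% of the way to its product bond order. On average the two forming and breaking bonds stand at 49% of their change in bond order, with a synchronicity of 0.87 at the transition state. The blind forecast that the transition state would be central holds: the saddle point is central.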